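I start at the reactant end, with every bond as drawn. The molecule is `C[N:9]([CH2:8][CH:7]=[CH2:5])[C:3](OC(F)(F)F)=[CH2:6]`. I read it off atom by atom. N9 carries a methyl group. N9 also carries the methylene C8. C8 is joined to C7, and C7 has a double bond to the terminal C5. On its other side N9 is bonded to C3. C3 holds the trifluoromethoxy group and a double bond to the terminal methylene C6.

Now the product, `C/[N:9]=[C:3](/OC(F)(F)F)[CH2:6][CH2:5][CH:7]=[CH2:8]`. I compare the two drawings. C6-C5 forms. N9-C8 breaks. C3-N9 rises to a double bond. C8-C7 rises to a double bond. C6-C3 drops to a single bond. C7-C5 drops to a single bond. I count the atoms involved: C3, C6, C5, C7, C8, N9. At the transition state the reacting atoms form a ring of six atoms, a chair.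

My questions are these. Does the path hold an intermediate, or is it one continuous passage? Where on it does the transition state lie? How long are C6-C5 and N9-C8 on the way up, and how long on the way down? How high is the barrier?

I fix my conventions, then I move. For bonding, the bond orders are of Wiberg's kind, in the IAO basis. For energies, unless something else is named, an energy here is an electronic energy at B3LYP-D3(BJ)/def2-SVP in the gas phase, and a barrier is counted from the minimum at the reactant end of the path.

I take the overall form of the route. In the calculation, the path runs in one stage. That settles the intermediate question.

I walk up the reactant side and stop at one point. I look at the gap between the two terminal carbons and at the link from nitrogen to its methylene. There, 27% into the stretch of the path in which the bonds change, the electronic energy at B3LYP-D3(BJ)/def2-SVP in the gas phase stands at 23.5 kcal/mol above the minimum at the reactant end of the path; C6-C5 is 2.41 Å long (bond order 0.17), N9-C8 is 1.75 Å long (0.74).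

Next I want the top. According to the computed path, the transition state lies at 47% of the stretch of the path in which the bonds change. And judged by how far the bond changes have come, the transition state is central.

What about the two bonds that are made and lost, each on its own scale? For the new one, C6-C5 reaches half of its change at 55% of the stretch of the path in which the bonds change. For the old one, N9-C8 reaches half of its change at 46% of that stretch.

I go over the top and stop once on the product side. I look at the same two distances again. Here, 76% into the stretch of the path in which the bonds change, the electronic energy at B3LYP-D3(BJ)/def2-SVP in the gas phase stands at 18.1 kcal/mol above the minimum at the reactant end of the path; C6-C5 is 1.90 Å long (bond order 0.76), N9-C8 is 2.27 Å long (0.14).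

One question is left, the height. The path's own summit corresponds to a 29.5 kcal/mol barrier in electronic energy above the minimum at the reactant end of the path at B3LYP-D3(BJ)/def2-SVP in the gas phase. A single-point energy on the same geometries yields a 33.5 kcal/mol barrier in electronic energy above the minimum at the reactant end of the path at ωB97M-V/def2-TZVP//B3LYP-D3(BJ)/def2-SVP in the gas phase.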